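`CCOc1cc[n:5][c:2]([N:3]=[N+:6]=[N-:1])c1`

One bond has to be made here and none has to be broken: N5-N1 forms, joining the pyridine ring nitrogen N5 to the terminal nitrogen N1 of the azide group, and in the same step C2-N3 gains double-bond character. The reactant is `CCOc1cc[n:5][c:2]([N:3]=[N+:6]=[N-:1])c1`, a pyridine with two substituents. Its six-membered ring consists of five carbons and the nitrogen N5, which carries no substituent. C2 is a ring carbon directly bonded to N5, and it bears the azide group through N3. That group is an open chain of three nitrogens, N3, N6 and N1, drawn with a double bond from N6 to each neighbour, a formal positive charge on N6 and a formal negative charge on N1. N3 is the azide nitrogen attached to the ring; N1 is the free end of the chain. The second substituent is an ethoxy group, bonded through its oxygen to the ring carbon opposite N5. One unsubstituted ring carbon separates that carbon from C2, and two unsubstituted ring carbons separate it from N5 on the other side. The product, `CCOc1cc[n:5]2[n:1][n:6][n:3][c:2]2c1`, is an isomer of the reactant, as no atom leaves. It is bicyclic: a new five-membered ring of four nitrogens and one carbon, a tetrazole ring made up of N5, C2, N3, N6 and N1, shares the atoms N5 and C2 with the six-membered ring. N6 still stands between N3 and N1, and the formal charges of the azide group are gone. The ethoxy group stays on its carbon in the six-membered ring of the fused system. This reaction's class has a card, which rests on 57 reactions of our own computing; each is, as drawn, an azide-tetrazole ring closure, and has a path that joins its two ends; all of them start from a 2-azidopyridine with a group at position 4. At ωB97M-V/def2-TZVP//B3LYP-D3(BJ)/def2-SVP in the gas phase, all energies are electronic; a barrier counts from the minimum at the reactant end of the path. From 19.7 kcal/mol to 20.4 kcal/mol run the middle eight tenths of the card's barriers; the median of all is 20.1 kcal/mol. With each member left out in turn, the median of the others misses its barrier by 0.2 kcal/mol on the mean and comes within two kcal/mol for 100% of them. Left out in its turn, this reaction is given 20.1 kcal/mol. Its calculated barrier is 19.6 kcal/mol. That lies at the lower edge of the span of the card's middle eight tenths. At 0.5 kcal/mol too high, the estimate's miss is larger than the card's mean error of 0.2 kcal/mol. At the saddle point, N5-N1: between 1.97 Å and 1.99 Å in eight of ten of the card's reactions, 1.98 Å by the card's estimate, 1.99 Å in the calculation. As judged by how far its bonds have changed, the saddle point is early.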